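Bonds to make and break, all three read off `COC(=O)[C@H:4]1O[CH2:6][CH:3]=[CH:8]1>>COC(=O)[c:4]1o[cH:6][cH:3][cH:8]1.[H][H]`: H4-H6, H4-C4 and C6-H6.

The step drawn here, read from left to right, is a loss of dihydrogen from a five-membered ring (a 1,4-elimination across the ring).

The left side is one molecule, `COC(=O)[C@@H:4]1[CH:8]=[CH:3][CH2:6]O1`: a dihydrofuran ring with a methyl ester group on C4. The right side is two molecules: `COC(=O)[c:4]1[cH:8][cH:3][cH:6]o1`, a furan ring carrying that ester group, and `[H][H]`, dihydrogen. H4-H6 is the new bond, joining two hydrogens that start on separate ring carbons. H4-C4 breaks and C6-H6 breaks in the same step. C4 and C6 both flank the ring oxygen. On the left, C4 carries one hydrogen, H4, and is a stereocentre; on the right that stereocentre is gone. C6 is a methylene carbon, and H6 is one of its two hydrogens. Drawing the furan with alternating bonds, C8-C3 drops to a single bond, C4-C8 rises to a double bond and C3-C6 rises to a double bond.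

Throughout this class one molecule becomes two; the level is B3LYP-D3(BJ)/def2-SVP in the gas phase, for geometries and harmonic frequencies too; for both reaction energies the reactant side's energy is taken off the product side's: a difference between the separate, relaxed molecules of the two sides. This step has an electronic reaction energy of 8.7 kcal/mol; with zero-point energy it stands at 1.1 kcal/mol: a correction of -7.6 kcal/mol. The correction is a change in zero-point energy, the energy that every vibration keeps even at absolute zero: two molecules made from one have fewer vibrations together than the one had. Over 8,144 computed steps of every class in which one molecule becomes two (up to 24 non-hydrogen atoms), the corrections centre on a median of -3.8 kcal/mol, with four in five between -5.0 kcal/mol and -2.4 kcal/mol; a step of an unknown class can go by this: take 3.8 kcal/mol off its electronic reaction energy, give or take 1.4 kcal/mol. Among 210 counted steps of this class the median correction is -7.7 kcal/mol; -8.9 kcal/mol to -7.6 kcal/mol holds four in five; this step lies at the upper end of that range. On a further step of the class the estimate of the reaction energy with zero-point energy is its electronic reaction energy less 7.7 kcal/mol, give or take 1.2 kcal/mol (how far that range reaches from its median); such a margin covers the correction alone and says nothing of how accurate either reaction energy is. This step by the coarser rule: 4.9 kcal/mol, against 1.1 kcal/mol from the calculation, a gap of 3.8 kcal/mol, outside that rule's margin of 1.4 kcal/mol. Worked with the class's median, 8.7 kcal/mol less 7.7 kcal/mol comes to 1.0 kcal/mol, 0.1 kcal/mol from the computed 1.1 kcal/mol, inside the class's margin of 1.2 kcal/mol; here the class's rule comes nearer.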